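`C[c:8]1[n:4][n:1][n:2](-c2ccc(C3CCC3)cc2)[n:3]1`

The question is where along its path the saddle point of this step lies, and where that place stands among the other steps of its class. A methyl group sits on C8, the one carbon of the tetrazole ring, and a para-cyclobutylphenyl group sits on N2, joined to it through a carbon of the benzene ring. N1, N3 and N4 carry no substituent. N1 and N3 are the ring neighbours of N2, and N3 and N4 are the ring neighbours of C8. Drawn with its labels, the step is `C[c:8]1[n:4][n:1][n:2](-c2ccc(C3CCC3)cc2)[n:3]1>>C[C:8]#[N+:3][N-:2]c1ccc(C2CCC2)cc1.[N:4]#[N:1]`. The step drawn here, read from left to right, is a loss of dinitrogen from a 2,5-disubstituted tetrazole to a nitrile imine.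

The reactant `C[c:8]1[n:4][n:1][n:2](-c2ccc(C3CCC3)cc2)[n:3]1` holds a five-membered ring of four nitrogens and one carbon. Going round this ring from the carbon, the atoms run C8, N4, N1, N2, N3 and back to C8. Two ring bonds break in this step: C8-N4 and N2-N1. These two cuts divide the ring into two parts. N4 and N1 make up one part, which leaves as dinitrogen, `[N:4]#[N:1]`, drawn with a triple bond between its two atoms. C8, N3 and N2 make up the other part, and they stay joined as an open chain in `C[C:8]#[N+:3][N-:2]c1ccc(C2CCC2)cc1`. In that chain C8 still bears the methyl group, N2 still bears the aryl group, and N3 stands between them with no substituent. C8-N3 is drawn there as a triple bond, N3 carries a formal positive charge and N2 a formal negative charge. No bond forms between atoms that were apart in the reactant, as C8-N3 and N1-N4 are both ring bonds of the tetrazole. The benzene ring and the four-membered cyclobutane ring appear unchanged on both sides, with the cyclobutane ring para to the nitrogen on the benzene ring. The path therefore runs from one closed ring to two separate molecules, and the bonds to watch along it are C8-N4 and N2-N1.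

A bond's progress is the share made of its change in Wiberg bond order from end to end of the path; the energies, electronic, in the gas phase, at B3LYP-D3(BJ)/def2-SVP, count from the minimum at the reactant end of the path. The step has a barrier of 39.5 kcal/mol and a reaction energy of +19.5 kcal/mol. The saddle point in numbers: C8-N4 1.78 Å (bond order 0.53) and N2-N1 2.19 Å (bond order 0.31). 68%: so far, on the mean, the two breaking bonds have come at the saddle point; over 74 steps of the class, computed alike, the median is 68%, and the middle eight tenths run from 67% to 71%: this step lies at that median. Cut in two at their median reaction energy, +20.4 kcal/mol, these steps stand so: the less uphill half has its saddle points at a median of 68%, the other half at 69%: within a point of each other: in this class the two halves do not part; this step is of the less uphill half. Its class beside two others computed alike, in the order of their median reaction energies; each gives that median and the median of how far the bonds have come at the saddle points: 405 steps of the kind a 1,3-dipolar cycloaddition of a sulfine (a thiocarbonyl oxide) to an alkyne: -57.5 kcal/mol, 30%; 94 steps of the kind a six-electron ring closure of a dienylketene to a cyclohexa-2,4-dienone: -28.2 kcal/mol, 28%; this step's own class, 74 steps: +20.4 kcal/mol, 68%. In this step's class the bonds have come within 3 points of the class's median in eight of ten or more of the steps: so much to allow for on a next step of the class. At the more reliable ωB97M-V/def2-TZVP the median reaction energy for the 1,3-dipolar cycloaddition of a sulfine to an alkyne would be about -50 kcal/mol in place of -57.5 kcal/mol.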